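In `COC[NH2+:9][BH3-:3]`, N9 bears a methoxymethyl group, H9, a second hydrogen and B3, and has a formal plus charge; B3 bears H3 and two further hydrogens, and has a formal minus charge. In `C/[N:5]=[CH:8]/CC(F)F`, N5 carries a methyl group and is double-bonded to C8, while C8 carries one hydrogen and a methylene group, which bears the difluoromethyl end. The whole step as drawn: `COC[NH2+:9][BH3-:3].C/[N:5]=[CH:8]/CC(F)F>>COC[NH:9][BH2:3].C[NH:5][CH2:8]CC(F)F`.

As drawn, from left to right, this step is a transfer of two hydrogens from an amine borane to an imine.

H9 goes from nitrogen to nitrogen: H9-N9 breaks and H9-N5 forms. H3 goes from boron to carbon: B3-H3 breaks and H3-C8 forms. C8-N5 drops to a single bond. In `C[NH:5][CH2:8]CC(F)F`, N5 now bears the former H9 as its new hydrogen, and C8 bears the former H3 as its second hydrogen. In `[BH2:3][NH:9]COC`, N9 and B3 carry no formal charge.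

The two barriers told here count from the separated molecules; in this class two molecules meet at the saddle point; all at B3LYP-D3(BJ)/def2-SVP in the gas phase, the geometries and harmonic frequencies too. The zero-point energy is the vibrational energy left at absolute zero; the saddle point's share less the starting point's is added to the electronic barrier. This step has an electronic barrier of 5.4 kcal/mol; with zero-point energy it stands at 4.0 kcal/mol: a correction of -1.4 kcal/mol. Counted over 113 of the class's steps, the correction has a median of -1.4 kcal/mol; the middle four fifths reach from -1.9 kcal/mol to -0.8 kcal/mol; the step told here lies inside that range. On a further step of the class take 1.4 kcal/mol off the electronic barrier and keep a margin of 0.6 kcal/mol: that held in at least four of five counted steps. On this step the rule predicts 4.0 kcal/mol, the calculation finds 4.0 kcal/mol, 0.0 kcal/mol away, inside the margin. With the geometries unchanged, a better level, ωB97M-V/def2-TZVP, gives this step an electronic barrier of 13.5 kcal/mol.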